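What happens in the step `C=C[C:4]#[N+:6][O-:8].O=C/[CH:5]=[CH:7]/C(F)(F)F>>C=C[C:4]1=[N:6][O:8][C@H:7](C(F)(F)F)[C@H:5]1C=O`, and how high is its barrier?

Start with the ring of atoms in which the bonds change: at the saddle point five atoms stand in it, C4, N6, O8, C7 and C5. Three of them come from the nitrile oxide `C=CC#[N+][O-]` and two from the alkene `O=C/C=C/C(F)(F)F`.

Let us walk round these atoms on the drawn structures. In the nitrile oxide, C4 is triply bonded to N6, N6 carries a formal plus charge, and O8, singly bonded to N6, carries a formal minus charge. C4 also bears the vinyl group, which keeps its own double bond throughout. In the alkene, C5 and C7 share a double bond; C5 bears the formyl group and C7 bears the trifluoromethyl group.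

Now read the product `C=C[C:4]1=[N:6][O:8][C@H:7](C(F)(F)F)[C@H:5]1C=O`. C4-C5 is a new bond, and O8-C7 is a new bond. C4 has therefore joined the carbon with the formyl group, and O8 has joined the carbon with the trifluoromethyl group. The closed ring of the product runs from C4 through N6, O8, C7 and C5 and back to C4. In the same step, C4-N6 drops to a double bond and C5-C7 drops to a single bond. The formal charges on N6 and O8 are gone from the product as drawn, and C5 and C7 are now stereocentres. Two bonds form in this step, and the drawn structures show none breaking. In the transition state that links these structures, the carbonyl of the formyl group is s-trans to the reacting C5-C7 double bond.

That leaves the height of the barrier.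

Energies are electronic, at B3LYP-D3(BJ)/def2-SVP; the barrier is counted from the complex of the two partners; each number in a solvent rests on single points at the gas-phase geometries and is set against the gas phase; 0.5 kcal/mol or less counts as about the same.

For this step the calculation finds a barrier of 12.5 kcal/mol in the gas phase.

In the conductor-like model acetonitrile raises the barrier by 0.2 kcal/mol and toluene raises it by 0.1 kcal/mol: both count as about the same as in the gas phase.

In SMD acetonitrile raises the barrier by 0.3 kcal/mol and toluene raises it by 0.6 kcal/mol: the first counts as about the same as in the gas phase.

The conductor-like model and SMD lie within 0.5 kcal/mol of each other in the barrier, for each solvent.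

Charges are IAO charges.

The labelled atoms are C4, N6 and O8 of the nitrile oxide and C5 and C7 of the alkene as drawn: at them C4-C5 and O8-C7 form, C4-N6 drops to a double bond, C5-C7 drops to a single bond, and N6-O8 is drawn single on both sides.

Signs aside, the labelled atoms bear about as much charge at the transition state as at the reactant end of the path.

Take 100 steps computed alike whose labelled atoms bear about as much charge, signs aside, at the transition state: acetonitrile in the conductor-like model lowers the barrier in 51 of them, leaves it about the same in 33 and raises it in 16; this step is among the 33 with about the same barrier; in SMD acetonitrile leaves this step's barrier about the same.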